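We begin with the groups on the reacting atoms in `C[c:2]1c(=O)o[cH:9][cH:8][cH:1]1.CO[C:4]#[CH:7]>>CO[C:4]1=[CH:7][C@@:2]2(C)C(=O)O[C@@H:9]1[CH:8]=[CH:1]2`. In the ring, C2 carries the methyl group and is bonded to the carbonyl carbon of the lactone. C9 carries a hydrogen and is bonded to the ring oxygen. C1 and C8 lie between them, each with its hydrogen. On the alkyne, C4 carries the methoxy group and C7 carries a hydrogen. The step drawn here, read from left to right, is a Diels-Alder reaction of a 2-pyrone with an alkyne. As drawn, C2-C7 forms and C9-C4 forms, and the carbonyl group and the ring oxygen stay in place as a bridge.

What would we make of this from the structures alone? The forecaster reasoned that both new bonds would close in the same event, and it expected one stage over one transition state. The forecaster thought that the methoxy group would push electron density onto C7 and leave C4 to carry positive charge. It reasoned that C7 should reach toward the ring ahead of C4, so C2-C7 should change before C9-C4. The forecaster assumed that the ring would have to surrender some stabilization and that an alkyne would be a poor partner geometrically. It reasoned that the methoxy group should lower that cost somewhat and the methyl group should raise it a little. The forecaster judged that both bonds would be partly formed at a central transition state.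

Now we turn to the calculation. What follows is electronic energy at B3LYP-D3(BJ)/def2-SVP in the gas phase wherever nothing else is named, with each barrier counted from the complex of the two partners. The charges are IAO charges and the bond orders are of Wiberg's kind, in the IAO basis. We take C2-C7 and C9-C4 as the two bonds to watch. 4% into the stretch of the path in which the bonds change, the electronic energy at B3LYP-D3(BJ)/def2-SVP in the gas phase stands at 16.8 kcal/mol above the complex of the two partners; C2-C7 is 2.64 Å long (bond order 0.05), C9-C4 is 2.54 Å long (0.06).

Where does the transition state lie? The transition state lies at 37% of the stretch of the path in which the bonds change. At this saddle point we look again at C2-C7 and C9-C4. 37% into the stretch of the path in which the bonds change, the electronic energy at B3LYP-D3(BJ)/def2-SVP in the gas phase stands at 25.7 kcal/mol above the complex of the two partners; C2-C7 is 2.36 Å long (bond order 0.27), C9-C4 is 2.14 Å long (0.34). The blind forecast that the transition state would be central does not hold: judged by how far the bond changes have come at the transition state, 31% on average (under 40% early, over 60% late), the transition state is early; the per cent of the stretch says where it lies on the way, which is another measure.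

For the height of this saddle point, the calculation offers a barrier of 27.4 kcal/mol in electronic energy above the complex of the two partners at ωB97M-V/def2-TZVP//B3LYP-D3(BJ)/def2-SVP in the gas phase. On the path itself the climb comes out as a barrier of 25.7 kcal/mol in electronic energy above the complex of the two partners at B3LYP-D3(BJ)/def2-SVP in the gas phase. The blind forecast of 25.0 kcal/mol for the barrier in electronic energy above the complex of the two partners at B3LYP-D3(BJ)/def2-SVP in the gas phase was 0.7 kcal/mol too low, which counts as a hit.

Where does each new bond reach the midpoint of its change? C2-C7 reaches half of its change at 53% of the stretch of the path in which the bonds change, and C9-C4 reaches half of its change at 46% of that stretch. The blind forecast that C2-C7 would change before C9-C4 along the path has the numbers leaning against it: they put C9-C4 ahead, though not by enough on every measure for a firm call. As for the shape of the path, the forecast that the path would run in one stage holds: along the path the bonds change in one stage.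

The point at 37% of the stretch of the path in which the bonds change is not the path's end: its energy stands 62.7 kcal/mol above the minimum at the product end of the path. The step carries a -37.0 kcal/mol reaction energy in electronic energy between the minima at the two ends of the path at B3LYP-D3(BJ)/def2-SVP in the gas phase.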